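`C/[N:4]=[N+:7](\C)[N-:2]C(=O)C(F)(F)F.CO[C:6]#[CH:8]`

Look first at what hangs on the reacting atoms. In the three-nitrogen chain, N4 and N7 each carry a methyl group, N7 bears the formal positive charge, and N2 bears the formal negative charge next to a trifluoroacetyl group. On the alkyne, C6 carries the methoxy group and C8 carries a hydrogen. The step as drawn is `C/[N:4]=[N+:7](\C)[N-:2]C(=O)C(F)(F)F.CO[C:6]#[CH:8]>>CO[C:6]1=[CH:8][N:4](C)[N:7](C)[N:2]1C(=O)C(F)(F)F`. As drawn, from left to right, this step is a 1,3-dipolar cycloaddition of an azimine to an alkyne. N4-C8 forms and N2-C6 forms, while N4-N7 drops to a single bond and C6-C8 drops to a double bond. The product is a five-membered ring of three nitrogens and two carbons.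

The forecaster reasoned that an electron-rich alkyne should suit a dipole depleted by its acyl group. It thought the azimine intrinsically reactive. The alkyne would still have to bend and the dipole would have to pyramidalize at both termini, so the climb should cost something. The forecaster argued that two new nitrogen-carbon sigma bonds would replace one carbon-carbon pi bond and the pi system of the dipole. It reasoned that a poorly stabilized dipole would have energy to release. Three adjacent ring nitrogens should cost some repulsion, and N2 would lose part of its conjugation.

So how high is the climb? For the numbers that follow, barriers are counted from the separated molecules; unless something else is named they are given in electronic energy, in the gas phase, at ωB97M-V/def2-TZVP//B3LYP-D3(BJ)/def2-SVP. The calculation finds a barrier in electronic energy above the separated molecules at ωB97M-V/def2-TZVP//B3LYP-D3(BJ)/def2-SVP in the gas phase that comes to 11.6 kcal/mol. The blind forecast of 16.0 kcal/mol for the barrier in electronic energy above the separated molecules at ωB97M-V/def2-TZVP//B3LYP-D3(BJ)/def2-SVP in the gas phase was 4.4 kcal/mol too high.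

Now the other kinds of energy for this one saddle point. Next in line stands a barrier in electronic energy with zero-point energy above the separated molecules at ωB97M-V/def2-TZVP//B3LYP-D3(BJ)/def2-SVP in the gas phase that comes to 12.5 kcal/mol. Enthalpy brings a barrier in enthalpy above the separated molecules at ωB97M-V/def2-TZVP//B3LYP-D3(BJ)/def2-SVP in the gas phase that comes to 12.0 kcal/mol. The first free-energy figure is a barrier in free energy (harmonic, 1 atm) above the separated molecules at ωB97M-V/def2-TZVP//B3LYP-D3(BJ)/def2-SVP in the gas phase that comes to 26.1 kcal/mol. The low-mode treatment after Grimme places the entropy of each vibration between that of a harmonic oscillator and that of a free rotor, closer to the rotor the softer the vibration, while zero-point energy and enthalpy stay harmonic. That treatment yields a barrier in free energy (low modes after Grimme, 1 atm) above the separated molecules at ωB97M-V/def2-TZVP//B3LYP-D3(BJ)/def2-SVP in the gas phase that comes to 26.2 kcal/mol. Changing the standard state gives a barrier in free energy (harmonic, 1 M) above the separated molecules at ωB97M-V/def2-TZVP//B3LYP-D3(BJ)/def2-SVP in the gas phase that comes to 24.2 kcal/mol. Its low-mode partner is a barrier in free energy (low modes after Grimme, 1 M) above the separated molecules at ωB97M-V/def2-TZVP//B3LYP-D3(BJ)/def2-SVP in the gas phase that comes to 24.3 kcal/mol.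

Now the starting point of the count. The two partners also form a complex at the reactant end of the path. That zero yields a barrier in electronic energy above the complex of the two partners at ωB97M-V/def2-TZVP//B3LYP-D3(BJ)/def2-SVP in the gas phase that comes to 18.9 kcal/mol. It also carries a barrier in free energy (low modes after Grimme, 1 atm) above the complex of the two partners at ωB97M-V/def2-TZVP//B3LYP-D3(BJ)/def2-SVP in the gas phase that comes to 20.5 kcal/mol.

Last comes where the step leads. The two sides show a -66.9 kcal/mol reaction energy in electronic energy between the separate, relaxed molecules of the two sides at ωB97M-V/def2-TZVP//B3LYP-D3(BJ)/def2-SVP in the gas phase. The blind forecast of -48.0 kcal/mol for the reaction energy in electronic energy between the separate, relaxed molecules of the two sides at ωB97M-V/def2-TZVP//B3LYP-D3(BJ)/def2-SVP in the gas phase was 18.9 kcal/mol too high. The path itself shows a -51.2 kcal/mol reaction energy in electronic energy between the minima at the two ends of the path at ωB97M-V/def2-TZVP//B3LYP-D3(BJ)/def2-SVP in the gas phase. The calculation also has a -51.2 kcal/mol reaction energy in electronic energy between the minima at the two ends of the path at B3LYP-D3(BJ)/def2-SVP in the gas phase.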